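Start with the groups on the reacting atoms, which you can read straight off the structures as drawn: `C/[N:6]=[CH:4]/[C:7](OC(F)(F)F)=[N+:5]=[N-:2]>>C[n:6]1[cH:4][c:7](OC(F)(F)F)[n:5][n:2]1`. The step drawn here, read from left to right, is a ring closure of an alpha-diazoimine to a 1,2,3-triazole.

What sits at each reacting atom of the open chain? N6 carries a methyl group and is joined by a double bond to C4. C4 bears one hydrogen and is joined by a single bond to C7. C7 bears the trifluoromethoxy group, attached through its oxygen, and is joined by a double bond to N5. N5 is the middle atom of the diazo group and carries a formal plus charge. N2 is the end atom of that group, carries a formal minus charge and bears no substituent.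

Now count along the chain: N6, C4, C7, N5, N2. That makes five atoms in a row, with N6 at one end and N2 at the other.

Which bond is new? N6-N2 forms, and it closes the chain into a five-membered ring.

What becomes of the bonds in between? Draw the product with alternating single and double bonds and you can read them off. N6-C4 drops to a single bond. C4-C7 rises to a double bond. C7-N5 drops to a single bond. N5-N2 stands as a double bond in that drawing, as it does in the reactant.

What is new in the product `C[n:6]1[cH:4][c:7](OC(F)(F)F)[n:5][n:2]1` is the ring itself, with the methyl group on a ring nitrogen, N6, now bonded to N2. The formal charges of the diazo group are gone.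

On geometries from B3LYP-D3(BJ)/def2-SVP throughout: electronic energies in the gas phase, with barriers from the reactant at its lowest located minimum. The barrier of this step: 5.7 kcal/mol at B3LYP-D3(BJ)/def2-SVP; 6.8 kcal/mol at B3LYP-D3(BJ)/def2-TZVP; the move, +1.1 kcal/mol. Its class, 65 steps computed alike, has a median of +1.0 kcal/mol for that change, with eight of ten from +0.4 kcal/mol to +1.3 kcal/mol: this step lies inside that span. In eight of ten or more of these steps the class's median, added to the barrier at B3LYP-D3(BJ)/def2-SVP, gave the barrier at B3LYP-D3(BJ)/def2-TZVP to within 0.6 kcal/mol: on a next step of the class computed alike allow for that much. On this step itself 5.7 kcal/mol with the median added gives 6.7 kcal/mol, 0.1 kcal/mol from the 6.8 kcal/mol at B3LYP-D3(BJ)/def2-TZVP: within that allowance; without the median added the miss is 1.1 kcal/mol; this step is one of the 65 steps counted.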